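Which bonds have to be made and broken between the labelled atoms of `C[N+:3](=[CH2:4])[C-:5](C#N)[CH:2]=[O:6]>>C[N:3]1[CH2:4][O:6][CH:2]=[C:5]1C#N`?

As drawn, from left to right, this step is a ring closure of an acyl azomethine ylide to a 4-oxazoline.

One bond is made, C4-O6, and none is drawn as broken. What else has to change? N3-C4 drops to a single bond, C2-O6 drops to a single bond, and C5-C2 rises to a double bond.

What does the reactant carry at these atoms? N3 bears the formal positive charge and a methyl group, and it is joined to C5 and to the methylene carbon C4. C5 bears the formal negative charge and the cyano group. C2 is a formyl carbon with one hydrogen, and O6 is its oxygen.

What does the product look like? It has no formal charges. N3, C4, O6, C2 and C5 make up its five-membered ring, with O6 between C4 and C2.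

Barriers are heights above the reactant at its lowest located minimum; one level serves throughout, B3LYP-D3(BJ)/def2-SVP, and the energies are electronic; no structure was relaxed in a solvent model: each such model acts on the gas-phase geometries as they are.

This step's barrier is 12.3 kcal/mol in a conductor-like polarizable continuum model of acetonitrile and 11.7 kcal/mol in the SMD (solvation model based on density) continuum model of acetonitrile, and the shift is -0.6 kcal/mol.

With 43 steps of this class counted, this change of model moves the barrier by -0.5 kcal/mol in the median; -0.7 kcal/mol to -0.4 kcal/mol covers eight of ten steps; this step is one of the counted; it lies within that span.

With a further step of the class in view, the barrier in the conductor-like model of acetonitrile less 0.5 kcal/mol serves as the estimate of the one in the SMD model of acetonitrile, the margin being 0.2 kcal/mol (so far does the span reach from its median); such a margin leaves each model's own error aside.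

Carried out on this step, the rule gives 12.3 kcal/mol less 0.5 kcal/mol, that is 11.8 kcal/mol, beside 11.7 kcal/mol computed in the SMD model of acetonitrile, so that 0.1 kcal/mol lies between the two, inside the margin; without the 0.5 kcal/mol of the rule the gap is 0.6 kcal/mol.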